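What happens to the atoms in this step, and what barrier should I allow for on a next step of its kind?

Let us begin with the groups on the reacting atoms in the reaction as drawn: `c1coc([C:8](=[O:7])[SiH3:6])n1>>c1coc([C:8][O:7][SiH3:6])n1`. The step drawn here, read from left to right, is a 1,2-shift of silicon from carbon to oxygen in an acylsilane.

In the reactant, C8 is a carbonyl carbon with three neighbours: O7, joined to it by a double bond; Si6; and one carbon of a five-membered ring. Counted with the double bond, C8 has four bonds to its neighbours, and it carries no hydrogen. Si6 bears three hydrogens besides its bond to C8, and it has no carbon substituent. O7 has C8 as its sole partner.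

The ring holds three carbons, one oxygen and one nitrogen. The ring carbon bonded to C8 stands between the ring oxygen and the ring nitrogen. The other two ring carbons are bonded to each other, and each carries one hydrogen. The ring is drawn the same on both sides of the arrow and has no part in the bond changes. No formal charge is drawn on either side, and reactant and product are isomers.

One bond forms, one breaks and one changes its order. Si6-O7 forms. Si6-C8 breaks. C8-O7 drops to a single bond. The three hydrogens stay on Si6 throughout.

What is new in the product is the silicon-oxygen bond: O7 now bears Si6 and C8 through two single bonds. C8 now bears just two bonds, to O7 and to the ring carbon, and as drawn it is a carbene carbon.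

Gas phase, electronic energies, barriers from the reactant at its lowest located minimum; the geometries come from B3LYP-D3(BJ)/def2-SVP. Between B3LYP-D3(BJ)/def2-SVP and B3LYP-D3(BJ)/def2-TZVP this step's barrier moves by -3.5 kcal/mol: from 39.4 kcal/mol to 35.9 kcal/mol. The class's own record, 81 steps computed alike: a median move of -3.6 kcal/mol, eight of ten from -4.1 kcal/mol to -3.2 kcal/mol: this step lies inside that span. Add the class's median to a barrier at B3LYP-D3(BJ)/def2-SVP: in eight of ten or more of these steps the sum lay within 0.5 kcal/mol of the barrier at B3LYP-D3(BJ)/def2-TZVP; on a next step of the class allow for as much. For this step the sum is 35.8 kcal/mol and the barrier at B3LYP-D3(BJ)/def2-TZVP 35.9 kcal/mol: 0.1 kcal/mol apart, within the allowance; with nothing added the two barriers lie 3.5 kcal/mol apart; this step is one of the 81 steps counted.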